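Student: What does this molecule become when its ring closes, and how far does the number attached to that step depend on how it is calculated?

Tutor: Read the groups off the drawing, `CO[C:6](=[O:1])[CH-:7][N+:9]#[C:5]C(C)C>>CO[c:6]1[o:1][c:5](C(C)C)[n:9][cH:7]1`: an isopropyl group sits on C5, and a methoxy group sits on C6, the carbonyl carbon of the ester group. As drawn, from left to right, this step is a ring closure of a C-acyl nitrile ylide to an oxazole. On the left stands an open chain. O1 is the carbonyl oxygen, double-bonded to C6. C6 is joined to C7, a carbon with one hydrogen and a formal negative charge. C7 is joined to N9, which has a formal positive charge, and N9 is tied to C5 by a triple bond. On the right stands a molecule with no formal charges, an oxazole with five ring atoms. The new bond is C5-O1, and it closes the ring. No bond is gone from the drawing. C6-O1 drops to a single bond, C7-C6 rises to a double bond, and C5-N9 drops from a triple to a double bond. On the product side, O1 stands between C5 and C6, C5 carries the isopropyl group between O1 and N9, and C6 carries the methoxy group between O1 and C7.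

The energies are electronic, in the gas phase; the geometries come from B3LYP-D3(BJ)/def2-SVP and stay the same at both levels; a reaction energy is the difference between the reactant and the product, each at its lowest located minimum. This step's reaction energy reads -21.7 kcal/mol at B3LYP-D3(BJ)/def2-SVP and -19.5 kcal/mol at B3LYP-D3(BJ)/def2-TZVP: the reaction energy shifts by +2.2 kcal/mol. In this class, with 54 steps counted, the median shift is +2.3 kcal/mol, with eight of ten between +1.6 kcal/mol and +3.0 kcal/mol; this step, one of those counted, lies inside that span. For a further step of this class, the reaction energy at B3LYP-D3(BJ)/def2-TZVP is estimated as the one at B3LYP-D3(BJ)/def2-SVP plus 2.3 kcal/mol; 0.7 kcal/mol is the margin, that span's farthest reach from its median; the margin tells how well the one level can stand in for the other in this class, not how accurate either is. Worked on this step, -21.7 kcal/mol plus 2.3 kcal/mol makes -19.4 kcal/mol, where B3LYP-D3(BJ)/def2-TZVP gives -19.5 kcal/mol, a gap of 0.1 kcal/mol, inside the margin; the rule aside, 2.2 kcal/mol separates the value at B3LYP-D3(BJ)/def2-SVP from the value at B3LYP-D3(BJ)/def2-TZVP. With the geometries unchanged, a better level, ωB97M-V/def2-TZVP, gives this step a reaction energy of -29.4 kcal/mol.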